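`C=[C:3](C[O:4][CH:8]=O)[NH:2]N`

Bonds to make and break at N2, C3, O4 and C8, as drawn: `C=[C:3](C[O:4][CH:8]=O)[NH:2]N>>C=[C:3]1C[O:4]1.N[NH:2][CH:8]=O`. The steps classed with this one are steps that start from one molecule, taken from two public data sets and computed anew; they share one pattern of bonds with it: a carbon-nitrogen bond forms, a carbon-oxygen bond forms, a carbon-nitrogen bond breaks and a carbon-oxygen bond breaks. Membership goes by the changing bonds and by which of them share an atom, not by what else the molecule bears; the largest member has 10 non-hydrogen atoms.

By label, N2-C8 forms, C3-O4 forms, C8-O4 breaks and N2-C3 breaks. The reactant is a formate ester with a hydrazine unit on its alkene. C3 is an alkene carbon: it holds a double bond to a terminal methylene, a single bond to the methylene group that carries O4, and a single bond to N2. N2 bears one hydrogen and a terminal amino group. O4 is the ester oxygen, joined to that methylene group and to C8. C8 is the formyl carbon, with one hydrogen and a double bond to the carbonyl oxygen. At the saddle point, N2, C3, O4 and C8 form a ring of four atoms. Two molecules come out. One is methyleneoxirane, a three-membered ring with an exocyclic methylene. In it, C3 now bears O4 in place of N2. The other is formylhydrazine, in which C8 now bears N2 in place of O4.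

Geometries from B3LYP-D3(BJ)/def2-SVP; on them electronic energies in the gas phase, barriers from the minimum at the reactant end of the path. This step's barrier is 88.1 kcal/mol at B3LYP/def2-SVP and 87.2 kcal/mol at B3LYP-D3(BJ)/def2-SVP: it moves by -0.9 kcal/mol. Over 107 steps of the class, computed alike, that change has a median of -0.2 kcal/mol; its middle eight tenths run from -0.8 kcal/mol to +0.3 kcal/mol: this step lies under the lower end of that span. -0.2 kcal/mol: so small is the class's median move between B3LYP/def2-SVP and B3LYP-D3(BJ)/def2-SVP; for a next step of this class computed alike the allowance is what matters, 0.6 kcal/mol around the barrier at B3LYP/def2-SVP with the median added; eight of ten or more of the counted steps lay inside. This step's own barriers, 88.1 kcal/mol at B3LYP/def2-SVP and 87.2 kcal/mol at B3LYP-D3(BJ)/def2-SVP, differ by 0.9 kcal/mol; with the median added the sum reads 87.9 kcal/mol and misses by 0.7 kcal/mol: outside the allowance. This step belongs to the 107 steps counted.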